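`N[c:8]1[n:3]o[c:7](N)[cH:9]1`

The bonds to look at are C7-N3, C7-C9, C8-C9 and C8-N3, in the step `N[c:8]1[n:3]o[c:7](N)[cH:9]1>>N[C:8]1=[CH:9][C:7]2(N)O[N:3]12`. The class of this step gathers steps that start from one molecule, drawn from two public data sets and recomputed alike, in each of which, as here, a carbon-nitrogen bond forms, an aromatic carbon-carbon bond becomes a double bond, an aromatic carbon-carbon bond becomes a single bond, an aromatic carbon-nitrogen bond becomes a single bond, an aromatic carbon-oxygen bond becomes a single bond and an aromatic nitrogen-oxygen bond becomes a single bond. Of a structure only the changing bonds, and which of them have an atom in common, decide on membership; 10 non-hydrogen atoms is the largest member's size.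

The starting molecule is an isoxazole, a five-membered aromatic ring made of C7, C9, C8, N3 and one oxygen, and that oxygen is bonded to both N3 and C7. An amino group stands on C8 and another on C7, while C9 carries one hydrogen. N3 carries no substituent; its two ring neighbours are C8 and the oxygen. C7 and N3 share no bond in the reactant: they are linked through the oxygen on one side of the ring and through C9 and C8 on the other. The one new bond is C7-N3, which closes across the ring. C7-C9 drops to a single bond, C8-C9 rises to a double bond and C8-N3 drops to a single bond. The product is a fused bicycle, in which a three-membered ring of C7, N3 and the oxygen shares the new bond with a four-membered ring of C7, C9, C8 and N3. C7 is now a saturated carbon carrying its amino group, the oxygen, C9 and N3, and N3 is a ring-fusion nitrogen bonded to C7, C8 and the oxygen.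

Counted from the minimum at the reactant end of the path: electronic energies, gas phase, geometries from B3LYP-D3(BJ)/def2-SVP throughout. The barrier of this step: 73.5 kcal/mol at B3LYP/def2-SVP; 73.9 kcal/mol at B3LYP-D3(BJ)/def2-SVP; the move, +0.4 kcal/mol. Over 33 steps of the class, computed alike, that change has a median of +0.4 kcal/mol; its middle eight tenths run from 0.0 kcal/mol to +0.7 kcal/mol: this step lies inside that span. In the median the class hardly moves, by +0.4 kcal/mol: what matters is the allowance; for a next step of this class computed alike, add the class's median to its barrier at B3LYP/def2-SVP and allow 0.4 kcal/mol either way for the barrier at B3LYP-D3(BJ)/def2-SVP: eight of ten or more of the counted steps lay inside. Left as it stands, this step's 73.5 kcal/mol at B3LYP/def2-SVP lies 0.4 kcal/mol from its barrier at B3LYP-D3(BJ)/def2-SVP; the class's median added gives a sum of 73.9 kcal/mol, 0.0 kcal/mol away: within the allowance. This step is one of the 33 steps counted.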